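How far along its path does the saddle point of `CN(C)[C:1](=O)[O:7]/[CH:3]=[CH:5]\[CH:4]=[N:6]\C>>CN(C)[C:1](=O)[N:6](C)/[CH:4]=[CH:5]\[CH:3]=[O:7]` lie, and does this step go with others of its kind?

Let us take it slowly and start with the bonds. One bond has to be made, N6-C1, and one has to be broken, O7-C1. As drawn, from left to right, this step is a 1,5-shift of an acyl group from oxygen to nitrogen.

Now read the two ends of the step, one at a time. The reactant, `C/[N:6]=[CH:4]/[CH:5]=[CH:3]\[O:7][C:1](=O)N(C)C`, is a carbamate: C1 is a carbonyl carbon that carries a dimethylamino group and is joined through O7 to the carbon C3. From C3 the chain runs on through C5 and C4 to N6. C3 and C5 are linked by a double bond, C5 and C4 by a single bond, and C4 and N6 by a double bond, the double bond of an imine. Each of the three carbons C3, C5 and C4 carries one hydrogen, and N6 carries a methyl group.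

The product, `CN(C)[C:1](=O)[N:6](C)/[CH:4]=[CH:5]\[CH:3]=[O:7]`, is a urea: C1 now carries the dimethylamino group, its carbonyl oxygen and N6. N6 keeps its methyl group and stays joined to C4, and the chain ends at C3 in an aldehyde, with O7 as its oxygen.

Put the two drawings side by side. The atoms O7, C3, C5, C4 and N6 form one chain of five, and C1 moves from one end of that chain to the other. The bonds along the chain change as well. N6-C4 drops to a single bond. C4-C5 rises to a double bond. C5-C3 drops to a single bond. C3-O7 rises to a double bond.

Now look at what sits at the reacting atoms. C1 bears the same dimethylamino group and the same carbonyl oxygen at both ends of the step. The nitrogen that receives C1 bears a methyl group and C4. The oxygen that gives C1 up bears C3 alone. Neither molecule holds a ring.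

That leaves one point on the path to ask about: at the saddle point, how far have N6-C1 and O7-C1 come between their values at the two ends?

How far a bond has come means the share that it has made of its change in Wiberg bond order between the path's two ends; energies are electronic, at B3LYP-D3(BJ)/def2-SVP, in the gas phase, counted from the minimum at the reactant end of the path. The step has a barrier of 14.7 kcal/mol and a reaction energy of -7.9 kcal/mol. The saddle point in numbers: N6-C1 1.86 Å (bond order 0.43) and O7-C1 1.56 Å (bond order 0.66). The 35 steps of its class, computed alike, have a median of 37% for how far the two forming and breaking bonds have come at the saddle point, and eight of ten lie between 31% and 41%; here it is 38% on the mean: this step lies inside that span. These steps split at their median reaction energy, -6.4 kcal/mol: the more downhill half has its saddle points at a median of 35%, the other half at 37%: in this class the bonds have come less far at the saddle points of the more downhill steps; this step is of the more downhill half. Three classes, computed alike and ordered by their median reaction energies, each with that median and, behind it, the median of how far the bonds have come at its saddle points: a 1,3-dipolar cycloaddition of an azomethine ylide to an alkene, 263 steps: -43.1 kcal/mol, 26%; a loss of carbon dioxide from a beta-lactone ([2+2] cycloreversion to an alkene), 170 steps: -14.9 kcal/mol, 59%; this step's class, 35 steps: -6.4 kcal/mol, 37%. On a next step of this step's class allow for 6 points to either side of the class's median: eight of ten or more of its steps lie within that; less far the more downhill that next step is.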